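`CC[N-:2]/[N+:1](C)=[N:5]/C.Cl[C:3]#[CH:7]`

The ring in which the bonds change has five atoms: N2, N1 and N5 from a chain of nitrogens, C3 and C7 from an alkyne. As drawn, the step is `CC[N-:2]/[N+:1](C)=[N:5]/C.Cl[C:3]#[CH:7]>>CC[N:2]1[N:1](C)[N:5](C)[CH:7]=[C:3]1Cl`. As drawn, from left to right, this step is a 1,3-dipolar cycloaddition of an azimine to an alkyne.

Two molecules stand on the left side. One of them, `CC[N-:2]/[N+:1](C)=[N:5]/C`, is an open chain of three nitrogen atoms. N1, in the middle of the chain, carries a formal positive charge and a methyl group. N2, at one end, carries a formal negative charge and an ethyl group. N5, at the other end, carries a methyl group and is joined to N1 by a double bond. The other molecule, `[CH:7]#[C:3]Cl`, is chloroacetylene: C3 bears the chlorine, C7 bears the hydrogen, and a triple bond joins the two carbons. One molecule stands on the right side, `CC[N:2]1[C:3](Cl)=[CH:7][N:5](C)[N:1]1C`, a neutral five-membered ring in which both formal charges are gone. Two bonds are new there. N5-C7 forms between the methyl-bearing end nitrogen and the hydrogen-bearing carbon. N2-C3 forms between the ethyl-bearing end nitrogen and the chlorine-bearing carbon. N5-N1 drops to a single bond, and C7-C3 drops to a double bond.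

Both reaction energies are taken between the separate, relaxed molecules of the two sides, the reactant side's energy being taken off the product side's; the geometries, the harmonic frequencies and the energies all come from one level, B3LYP-D3(BJ)/def2-SVP in the gas phase; the class is one in which two molecules become one; 298.15 K, every species an ideal gas at 1 atm. The electronic reaction energy of this step, -60.5 kcal/mol, becomes -44.6 kcal/mol in free energy: the correction amounts to +15.9 kcal/mol. Two molecules end as one, so free motion has turned into vibration: the entropy term alone comes to +13.1 kcal/mol; beside the entropy term stands +2.8 kcal/mol of zero-point energy and thermal enthalpy. Across all classes, over 22,021 computed steps in which two molecules become one (none larger than 28 non-hydrogen atoms), the correction has a median of +18.1 kcal/mol, and four in five lie between +16.1 kcal/mol and +19.7 kcal/mol; for a step whose class is not counted, that gives: electronic reaction energy plus 18.1 kcal/mol, margin 2.0 kcal/mol. The margin is too narrow for some kinds of joining, though, whose correction is only about 15 kcal/mol. For the 413 steps counted in this class alone the correction has a median of +17.3 kcal/mol and spans +15.5 kcal/mol to +18.9 kcal/mol in four cases of five; this step lies inside that range. The reaction energy in free energy of a further step of this class is estimated by its electronic reaction energy plus 17.3 kcal/mol, the margin being 1.8 kcal/mol, as far as that range reaches from the median; it is the correction's spread that the margin measures: how accurate the reaction energy is at this level is another matter. On this step the coarser rule gives -42.4 kcal/mol against -44.6 kcal/mol computed: 2.2 kcal/mol apart, outside the coarser rule's margin of 2.0 kcal/mol. The class's rule yields -60.5 kcal/mol plus 17.3 kcal/mol, that is -43.2 kcal/mol, and leaves 1.4 kcal/mol to the computed -44.6 kcal/mol: inside the class's margin of 1.8 kcal/mol; the nearer estimate is the class's.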